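Which bonds change in the step `C[BH-:6](C)/[O+:8]=[CH:4]/Cc1cccc(F)c1>>C[B:6](C)[O:8][CH2:4]Cc1cccc(F)c1`, and how high is its barrier?

Two methyl groups and the hydrogen H6 sit on B6, and O8 is its fourth neighbour. B6 carries the formal negative charge. O8 carries the formal positive charge and stands between B6 and C4, joined to C4 by a double bond. C4 bears one hydrogen of its own and a methylene group. That methylene group joins C4 to a benzene ring, and the ring carries a fluorine atom in the meta position relative to the methylene group. The reactant is a single molecule: its carbonyl part is an aldehyde, and a dimethylborane unit sits on the aldehyde oxygen.

As drawn, from left to right, this step is a hydride shift from boron to carbon in the Lewis adduct of a borane and a carbonyl compound.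

H6 is the atom that changes partner: B6-H6 breaks and H6-C4 forms, in the same step. The two atoms between which H6 passes, B6 and C4, are both bonded to O8 on each side of the arrow. C4-O8 drops to a single bond. B6-O8 is drawn as a single bond on both sides of the arrow. The methyl groups on B6, the methylene group and the fluorinated ring keep all their drawn bonds.

The product is a neutral borinic ester with no formal charges. C4 now bears two hydrogens, the former H6 being one of them, and it is singly bonded to O8. B6 has three neighbours, the two methyl groups and O8, and O8 has two single bonds.

Barriers from the reactant at its lowest located minimum, in electronic energy, in the gas phase, on geometries optimised at B3LYP-D3(BJ)/def2-SVP.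

Between B3LYP/def2-SVP and B3LYP-D3(BJ)/def2-SVP this step's barrier moves by -1.5 kcal/mol: from 12.5 kcal/mol to 11.0 kcal/mol.

In its class, 151 steps computed alike, the same change comes to -1.0 kcal/mol in the median and to between -1.8 kcal/mol and -0.5 kcal/mol in eight of ten: this step lies inside that span.

Add the class's median to a barrier at B3LYP/def2-SVP: in eight of ten or more of these steps the sum lay within 0.8 kcal/mol of the barrier at B3LYP-D3(BJ)/def2-SVP; on a next step of the class allow for as much.

For this step the sum is 11.5 kcal/mol and the barrier at B3LYP-D3(BJ)/def2-SVP 11.0 kcal/mol: 0.5 kcal/mol apart, within the allowance; without the median added the miss is 1.5 kcal/mol; this step is itself among the 151 steps counted.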